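Which bonds have to change in `C[C@@:3]1(c2ccccn2)[CH:4]=[CH:6][O:2]1>>C/[C:3](c1ccccn1)=[CH:4]/[CH:6]=[O:2]`? O2-C3 breaks. Nothing new is made between atoms that were apart. The rest is a shift of bond orders along the chain: O2-C6 rises to a double bond, C4-C3 rises to a double bond, and C6-C4 drops to a single bond. The ring as drawn has four atoms: O2, C3, C4 and C6. C3 carries the methyl group and the pyridine ring, and both stay on it. The product is an open chain with a carbonyl group at C6.

As drawn, from left to right, this step is a four-electron ring opening of a 2H-oxete.

I fix the geometries now. The saddle point and the minima on both sides were optimised at B3LYP-D3(BJ)/def2-SVP. Every other level is a single point on those structures. So I have three questions. How high is the barrier at the geometry's own level? What does each other level give? And how far does each one stand from the geometry's own level?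

What follows is electronic energy at B3LYP-D3(BJ)/def2-SVP in the gas phase wherever nothing else is named, with each barrier counted from the reactant at its lowest located minimum. I begin at the geometry's own level, where the calculation gives a barrier in electronic energy above the reactant at its lowest located minimum at B3LYP-D3(BJ)/def2-SVP in the gas phase that comes to 21.9 kcal/mol.

Now I change the functional and keep the basis set. This single point yields a barrier in electronic energy above the reactant at its lowest located minimum at PBE0-D3(BJ)/def2-SVP//B3LYP-D3(BJ)/def2-SVP in the gas phase that comes to 26.1 kcal/mol. Next I change functional and basis set at once. That step brings a barrier in electronic energy above the reactant at its lowest located minimum at ωB97X-D/6-311+G(d,p)//B3LYP-D3(BJ)/def2-SVP in the gas phase that comes to 26.1 kcal/mol. I keep that functional and change the basis set once more. Here I find a barrier in electronic energy above the reactant at its lowest located minimum at ωB97X-D/def2-TZVP//B3LYP-D3(BJ)/def2-SVP in the gas phase that comes to 26.4 kcal/mol.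

What about the two ends of the step? I take the relaxed ring and the relaxed open chain, level by level. The geometry's own level gives a reaction energy of -26.2 kcal/mol in electronic energy between the separate, relaxed molecules of the two sides at B3LYP-D3(BJ)/def2-SVP in the gas phase. The second level gives a reaction energy of -21.5 kcal/mol in electronic energy between the separate, relaxed molecules of the two sides at PBE0-D3(BJ)/def2-SVP//B3LYP-D3(BJ)/def2-SVP in the gas phase. The third gives a reaction energy of -23.4 kcal/mol in electronic energy between the separate, relaxed molecules of the two sides at ωB97X-D/6-311+G(d,p)//B3LYP-D3(BJ)/def2-SVP in the gas phase. The fourth gives a reaction energy of -23.0 kcal/mol in electronic energy between the separate, relaxed molecules of the two sides at ωB97X-D/def2-TZVP//B3LYP-D3(BJ)/def2-SVP in the gas phase.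

That leaves my last question, and I take the barriers in the same order. Set against B3LYP-D3(BJ)/def2-SVP, PBE0-D3(BJ)/def2-SVP//B3LYP-D3(BJ)/def2-SVP raises the barrier, counted from the reactant at its lowest located minimum, by 4.2 kcal/mol, both in electronic energy in the gas phase. Set against B3LYP-D3(BJ)/def2-SVP, ωB97X-D/6-311+G(d,p)//B3LYP-D3(BJ)/def2-SVP raises the barrier, counted from the reactant at its lowest located minimum, by 4.2 kcal/mol, both in electronic energy in the gas phase. Set against B3LYP-D3(BJ)/def2-SVP, ωB97X-D/def2-TZVP//B3LYP-D3(BJ)/def2-SVP raises the barrier, counted from the reactant at its lowest located minimum, by 4.5 kcal/mol, both in electronic energy in the gas phase.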